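`C[N:6]=[C:10]=[N:4]c1ccc(Cl)cc1.C[C:2](=[O:5])[OH:3]`

Which bonds have to be made and which broken among N4-H3, C10-O5 and O3-H3 in `C[N:6]=[C:10]=[N:4]c1ccc(Cl)cc1.C[C:2](=[O:5])[OH:3]>>C/[N:6]=[C:10](/[NH:4]c1ccc(Cl)cc1)[O:5][C:2](C)=[O:3]`?

As drawn, from left to right, this step is an addition of a carboxylic acid to a carbodiimide over a ring of six, giving the O-acylisourea.

Two bonds are new on the product side, N4-H3 and C10-O5, and one is gone, O3-H3. H3 passes from O3 to N4, and O5 becomes a neighbour of C10.

What stands on the left side? Two molecules. One is the carbodiimide, in which C10 stands between N6 and N4 with a double bond to each. N6 carries a methyl group, and N4 carries a phenyl ring with a chlorine atom para to N4. The other is acetic acid, in which C2 carries a methyl group, a double bond to O5 and a single bond to O3, and O3 carries H3.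

What stands on the right side? One molecule, the O-acylisourea. C10 has three neighbours, N6, N4 and O5, and its double bond goes to N6. N4 carries the former H3 and the chlorophenyl ring. O5 links C10 to C2, the carbonyl carbon of an acetyl group.

Which of the remaining bonds differ as drawn? N4-C10 drops to a single bond. O5-C2 drops to a single bond, and C2-O3 rises to a double bond. The oxygen that bonds to C10 is the carbonyl oxygen of the acid, and the hydroxyl oxygen is the carbonyl oxygen of the acetyl group on the product side.

Which nitrogen carries the hydrogen? The two nitrogens of the carbodiimide carry different groups. The former H3 stands on N4, the one with the ring, and N6 carries no hydrogen on the product side.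

All energies are electronic energies in the gas phase; reaction energies are differences between the separate, relaxed molecules of the two sides; the two levels differ in how the energy is computed, not in the structures: the geometries are those of B3LYP-D3(BJ)/def2-SVP.

This step's reaction energy reads -19.6 kcal/mol at B3LYP-D3(BJ)/def2-SVP and -12.2 kcal/mol at B3LYP-D3(BJ)/def2-TZVP; the shift is +7.4 kcal/mol.

Within the class, over 71 counted steps, the shift has a median of +6.5 kcal/mol, eight of ten from +6.1 kcal/mol to +7.3 kcal/mol; among those counted, this step lies over that span.

Given a further step of the class, its reaction energy at B3LYP-D3(BJ)/def2-SVP plus 6.5 kcal/mol stands for the one at B3LYP-D3(BJ)/def2-TZVP, usually to within 0.8 kcal/mol (how far that span reaches from its median); the margin tells how well the one level can stand in for the other in this class, not how accurate either is.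

On this step: -19.6 kcal/mol plus 6.5 kcal/mol gives -13.1 kcal/mol; the calculation at B3LYP-D3(BJ)/def2-TZVP has -12.2 kcal/mol, 0.9 kcal/mol away, outside the margin; without the median shift the two values lie 7.4 kcal/mol apart.

How often such an estimate holds was counted on some computed cases of the class; for further cases it may hold less often.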